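`COC(=O)C[C:6][O:4]C.C[SiH3:2]`

Which of the two new bonds at C6 is further along when the saddle point is reached? The step as drawn: `COC(=O)C[C:6][O:4]C.C[SiH3:2]>>COC(=O)C[C@H:6]([O:4]C)[SiH2:2]C`. The step drawn here, read from left to right, is an insertion of a singlet carbene into the Si-H bond of a hydrosilane. Partner A is `C[O:4][C:6]CC(=O)OC`, which bears O4 and C6, and partner B is `C[SiH3:2]`, which bears Si2 and H2.

Start with the drawing. C6 carries the methoxy oxygen O4 and a methylene group that bears the ester group, and it has no other bond on the left side. Si2 carries a methyl group and three hydrogens, and H2 is one of those hydrogens. On the right side C6 holds O4, the methylene group, Si2 and the former H2. So C6-Si2 forms, C6-H2 forms and Si2-H2 breaks, all in the same step. Open questions for these notes: how far has each bond moved at the saddle point, which partner gives up electrons, and what does it cost to bend each partner into shape?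

Distances come next. The saddle point has 2.36 Å for C6-Si2 and 2.18 Å for C6-H2 and 1.52 Å for Si2-H2 at the transition state. Partner B enters with an Si2-H2 distance of 1.49 Å at the reactant end of the path. For comparison, the new bonds end up with a C6-Si2 distance of 1.92 Å at the product end of the path and a C6-H2 distance of 1.11 Å.

Now the progress of each bond. Charges are IAO charges and bond orders are Wiberg bond orders in the IAO basis, at B3LYP-D3(BJ)/def2-SVP. C6-Si2 has covered 32% of the way to its product bond order at the transition state, and C6-H2 has covered 11% of the way to its product bond order. That settles the opening question: at the transition state, C6-Si2 is further along than C6-H2. And the bond that has to break? Si2-H2 has covered 14% of the way to its product bond order at the transition state. On average the three forming and breaking bonds stand at 19% of their change in bond order, and the saddle point is early.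

The bond from C6 to O4 is drawn single on both sides, so it needs a separate look. The saddle point gives it a bond order of 1.46 for O4-C6 at the transition state.

What moves along the reaction coordinate? The saddle point has a single imaginary frequency of 110i cm-1. C6-Si2 makes up 58% of the stretching of the three forming and breaking bonds in the imaginary mode, and C6-H2 makes up 41% of the stretching of the three forming and breaking bonds in the imaginary mode.

Which way does charge go between the partners? Partner A has given up 0.10 e of charge at the transition state, and partner B has taken up 0.10 e of charge at the transition state. The frontier orbitals belong beside that: the gap from the HOMO of partner A to the LUMO of partner B at B3LYP-D3(BJ)/def2-SVP, 6.4 eV, is smaller than the gap from the HOMO of partner B to the LUMO of partner A at B3LYP-D3(BJ)/def2-SVP, 7.6 eV.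

Energies now. Unless the sentence names something else, read every energy as free energy (harmonic, 1 M) at ωB97M-V/def2-TZVP on geometries from B3LYP-D3(BJ)/def2-SVP in the gas phase and every barrier as measured from the separated molecules. What does the bending cost each partner? The electronic distortion energy of partner B at B3LYP-D3(BJ)/def2-SVP in the gas phase, 6.0 kcal/mol, is larger than that of partner A, 0.5 kcal/mol.

How high is the climb, and where does the step end? The calculation gives a barrier of 8.2 kcal/mol at ωB97M-V/def2-TZVP//B3LYP-D3(BJ)/def2-SVP in the gas phase, in free energy (harmonic, 1 M), above the separated molecules. The step closes with a reaction energy of -58.6 kcal/mol at ωB97M-V/def2-TZVP//B3LYP-D3(BJ)/def2-SVP in the gas phase, in free energy (harmonic, 1 M), between the separate, relaxed molecules of the two sides.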